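The drawn reaction is `C1CCC(NC(=O)[C@@H](NC(c2c(=O)c3c(n(c2)C[C:4]#[CH:8])nccc3)=O)c2ccccc2)C1.[N:6](=[N+:3]=[N-:7])c1ccc(OC)cc1>>C(=O)(c1c(c2cccnc2n(C[c:4]2[n:7][n:3][n:6]([cH:8]2)-c2ccc(OC)cc2)c1)=O)N[C@H](C(=O)NC1CCCC1)c1ccccc1`. On the left stand the substrate and the anisyl azide. In the substrate, C4 and C8 carry the triple bond, C8 is the terminal carbon with its hydrogen, and C4 is attached to a methylene group. That methylene group joins the alkyne to a ring nitrogen of the fused bicyclic core, and the carboxamide side chain stands on the same core. In the anisyl azide, N6 is bonded to the methoxy-bearing aryl ring, N3 is the central nitrogen, and N7 is the terminal nitrogen. On the right, N6, N3, N7, C4 and C8 all belong to one triazole ring, with the aryl ring on N6 and the methylene group on C4. Two new bonds are drawn, C8-N6 and C4-N7. The reaction is a cycloaddition of an azide to a terminal alkyne that gives the 1,4-triazole.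

The forecaster was given the structures, the changing bonds, the method and the questions, and no number. The forecaster reasoned that neither partner was strongly activated. The forecaster judged that the methylene group and its ring nitrogen would exert only a mild inductive pull on the alkyne. The forecaster thought the large carboxamide portion too remote to affect the reacting orbitals. The forecaster thought the para-methoxy group would make the azide slightly richer in electrons and would matter little. The forecaster assumed that the cost of bending both azide and alkyne would dominate the barrier. The forecaster reasoned that dispersion contact between the anisyl ring and the flat heteroaromatic substrate should lower that barrier somewhat. For the forming bonds, the forecaster expected C8-N6 to be the more advanced. The forecaster reasoned that the terminal carbon C8 could approach closely and that N6 should carry substantial orbital density. The forecaster expected C4-N7 at the substituted alkyne carbon to be the longer of the two.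

Coordinates and energies were computed with OrbMol v2, a neural network potential. The potential was built to copy ωB97M-V/def2-TZVPD. Energies and geometries both carry a correction from a small network taught on similar steps at the potential's target DFT level. Counting starts at the separate molecules, with gas-phase electronic energy. For this cycloaddition the calculation yields an activation barrier of 13.1 kcal/mol. The blind guess of 19.0 kcal/mol for the barrier turned out 5.9 kcal/mol too high. The step as drawn has an energy change of -75.4 kcal/mol between the separated, relaxed molecules of the two sides. The product side shows C8-N6 measuring 1.35 Å at the product end and a C4-N7 distance of 1.36 Å at the path's product end. One starting conformer stands behind the barrier.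

The saddle point itself comes next. The charges and the Wiberg bond orders were computed with GFN2-xTB. Its two forming bonds appear as C8-N6 with a bond order of 0.28 at the transition state and C4-N7 with a bond order of 0.27. The same structure has C8-C4 with a bond order of 2.56, N6-N3 with a bond order of 1.44 and N3-N7 with a bond order of 2.08. The optimised geometry of the saddle point has C8-N6 of length 2.07 Å in the transition state. The forecast of 2.12 Å for C8-N6 lay 0.05 Å too long. At the substituted alkyne carbon, the computed structure has a C4-N7 length of 2.16 Å in the transition state. The forecast of 2.26 Å for C4-N7 lay 0.10 Å too long.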